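Bonds to make and break in `c1coc([C:7](/[CH:2]=[CH:1]\[CH:9]=[CH2:8])=[O:3])c1>>c1coc([C:7]2=[CH:2][CH:1]=[CH:9][CH2:8][O:3]2)c1`: C8-O3 is the one new bond, and the list holds no bond that breaks outright. The rest is a change of order along the chain. C7-O3 drops to a single bond, C1-C2 drops to a single bond, and C8-C9 drops to a single bond. C2-C7 rises to a double bond, and C9-C1 rises to a double bond.

Reading the left side as a chain: O3 is the carbonyl oxygen on C7, C7 carries the furan ring and is joined to C2, C2 is double-bonded to C1, C1 is joined to C9, and C9 is double-bonded to the methylene end C8. That makes six atoms in a row, with three double bonds alternating with two single bonds. C7 and C9 stand cis across C1-C2 as drawn.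

On the right side the same six atoms form a six-membered ring with oxygen as its one heteroatom. O3 starts with one neighbour, C7, and ends with two, C7 and C8. C8 starts as a terminal carbon with one heavy neighbour, C9, and ends as a ring methylene between C9 and O3. The ring as drawn holds two double bonds, so three double bonds and two single bonds in the chain become two double bonds and four single bonds in the ring. C8 keeps its two hydrogens and C2, C1 and C9 keep one each, so no hydrogen moves. Both sides are neutral as drawn, and the furan ring stays on C7 with none of its bonds on the list.

What does it cost to reach the saddle point between the open chain and the ring?

No structure was relaxed in a solvent: each number there rests on single points at the gas-phase geometries and is set against the gas phase; energies are electronic, at B3LYP-D3(BJ)/def2-SVP, the barrier counted from the minimum at the reactant end of the path; 0.5 kcal/mol or less counts as about the same.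

The calculation finds a barrier of 17.0 kcal/mol in the gas phase for this ring closure.

The reactant end of that path is the open chain, with O3 and C8 still unbonded.

In the conductor-like model acetonitrile raises the barrier by 0.6 kcal/mol and toluene raises it by 0.3 kcal/mol: the second counts as about the same as in the gas phase.

In SMD acetonitrile lowers the barrier by 0.1 kcal/mol and toluene lowers it by 0.3 kcal/mol: both count as about the same as in the gas phase.

For acetonitrile SMD leaves the barrier 0.7 kcal/mol below the conductor-like model's, the larger of the two gaps between the models.

Charges are IAO charges.

The labelled atoms are O3, C7, C2, C1, C9 and C8, the six atoms of the chain as drawn: C8-O3 forms, C7-O3, C1-C2 and C8-C9 drop to single bonds, and C2-C7 and C9-C1 rise to double bonds.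

At the transition state the labelled atoms bear about as much charge, signs aside, as at the reactant end of the path.

In every 100 steps computed alike whose labelled atoms bear about as much charge, signs aside, at the transition state, acetonitrile in the conductor-like model lowers the barrier in 51, raises it in 16 and leaves it about the same in 33: this step belongs to the 16 with the higher barrier; in SMD acetonitrile leaves this step's barrier about the same.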